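Notes to self on the rearrangement of `C=COCC#Cc1cccc([N+](=O)[O-])c1` to `C=C=C(CC=O)c1cccc([N+](=O)[O-])c1`. The forecaster had the two drawn structures, the list of bonds that change, the level and the medium. It had no energy, no length and no bond order from the calculation.

What the drawings say, with labels: `O=[N+]([O-])c1cccc([C:9]#[C:7][CH2:5][O:6][CH:2]=[CH2:1])c1>>O=[N+]([O-])c1cccc([C:9]([CH2:1][CH:2]=[O:6])=[C:7]=[CH2:5])c1`. C1 is the terminal vinyl carbon, C2 its neighbour, and O6 links C2 to the methylene carbon C5. C5 is joined to the alkyne carbon C7, and C9 carries the nitrophenyl ring. C1-C9 forms. O6-C5 breaks. C1-C2 drops to a single bond, while C2-O6 rises to a double bond and becomes the aldehyde carbonyl. C5-C7 rises to a double bond, C7-C9 drops to a double bond, and these carbons make the allene. The reacting atoms C1, C2, O6, C5, C7 and C9 form a ring of six atoms at the transition state.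

Now the forecast. The forecaster reasoned that no charges are made or destroyed, so polar effects should count for little. It thought the nitro group was remote from the reacting centres and would ease the climb only slightly. The forecaster argued that turning an alkyne into an allene would carry a cost, while the new carbonyl bond should push the reaction forward. From this it expected a barrier of the size usual for uncatalysed shifts of this kind. For the geometry, the forecaster pictured a fairly synchronous saddle point, with a long forming carbon-carbon contact expected and a carbon-oxygen bond that should already be stretched. It expected neither coordinate to be close to completion, so it guessed a central transition state.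

On to the computed saddle point, geometry to begin with. The optimised structure has a C1-C9 distance of 2.23 Å at the transition state, against a C1-C9 distance of 1.52 Å at the product end of the path. The blind forecast of 2.20 Å for C1-C9 at the transition state was 0.03 Å too short, which counts as a hit. The ether bond starts from an O6-C5 distance of 1.42 Å at the reactant end of the path and reaches an O6-C5 distance of 1.84 Å at the transition state. For this length, the forecast of 1.95 Å for O6-C5 was 0.11 Å too long, which counts as a hit. The structure has a single imaginary frequency of 509i cm-1, and the path runs in one stage.

Convention to remember for what comes next: bond orders are Wiberg bond orders in the IAO basis and charges are IAO charges, at B3LYP-D3(BJ)/def2-SVP. By that count, C1-C9 has covered 32% of the way to its product bond order at the transition state, and O6-C5 has covered 49% of the way to its product bond order. Averaged, the two forming and breaking bonds have made 41% of their change in bond order on average. As to where the saddle point lies, the blind forecast that the transition state would be central holds: the transition state is central.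

Last the energies, and their convention: energies are given in free energy (harmonic, 1 M) at B3LYP-D3(BJ)/def2-TZVP//B3LYP-D3(BJ)/def2-SVP in the gas phase, unless something else is named, and a barrier is counted from the minimum at the reactant end of the path. Between the two ends, the calculation finds a reaction energy of -20.7 kcal/mol in free energy (harmonic, 1 M) between the minima at the two ends of the path at B3LYP-D3(BJ)/def2-TZVP//B3LYP-D3(BJ)/def2-SVP in the gas phase. The climb comes out as a 26.8 kcal/mol barrier in free energy (harmonic, 1 M) above the minimum at the reactant end of the path at B3LYP-D3(BJ)/def2-TZVP//B3LYP-D3(BJ)/def2-SVP in the gas phase. Against that number, the blind forecast of 31.0 kcal/mol for the barrier in free energy (harmonic, 1 M) above the minimum at the reactant end of the path at B3LYP-D3(BJ)/def2-TZVP//B3LYP-D3(BJ)/def2-SVP in the gas phase was 4.2 kcal/mol too high.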